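Look at the reactant `C[C:2](=O)[NH:7][NH:9][CH:5](C)[NH2:8]` and see what sits where. C2 is a carbonyl carbon: it carries a methyl group and a doubly bonded oxygen, and it is joined to N7. N7 is bonded to N9, N9 to C5, and C5 carries a methyl group and the primary amino nitrogen N8. Count round from C2 through N7, N9 and C5 to N8 and you have five atoms, so a contact between N8 and C2 closes a ring of five. The products are `[H]/[N:7]=[NH+:9]/[CH-:5]C` and `C[C:2](=O)[NH2:8]`. What has to happen? C2-N8 forms. C5-N8 breaks. N7-C2 breaks. The amino nitrogen ends as the nitrogen of the new amide. The other fragment is drawn with a negative formal charge on C5 and a positive one on N9.

What would you say from the drawing alone? The forecaster reasoned that addition of the amine to the acyl carbon should come cheaply compared with breaking bonds. It reasoned that N7 would be a poor leaving group until N8 is attached to C2. The forecaster therefore expected the new bond to change before the old amide bond. It pictured a flat region like a tetrahedral adduct, and it expected the path to run in two stages. The forecaster judged that the charge-separated fragment should lie high above the reactant, so it expected a late transition state. On the same grounds it expected a barrier above those of ordinary amide exchange.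

Now walk along the path. Two conventions come with us: by bond order is meant the Wiberg bond order in the IAO basis, by charge the IAO charge. And for the energies, barriers are counted from the minimum at the reactant end of the path; unless something else is named they are given in electronic energy, in the gas phase, at B3LYP-D3(BJ)/def2-SVP.

Where do the three bonds stand near the start of the stretch? Watch the distance from N8 to the carbonyl carbon, and check the two bonds that must go: at 26% of the stretch of the path in which the bonds change the electronic energy at B3LYP-D3(BJ)/def2-SVP in the gas phase is 24.4 kcal/mol above the minimum at the reactant end of the path, with C2-N8 at 2.04 Å (bond order 0.26), C5-N8 at 1.48 Å (0.97), N7-C2 at 1.48 Å (0.93).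

Next, turn to the top of the profile and look at the same three bonds again. Which of them still has bond order left there? The calculation gives the answer: at 69% of that stretch the energy is 52.4 kcal/mol, with C2-N8 at 1.49 Å (bond order 0.93), C5-N8 at 2.23 Å (0.30), N7-C2 at 1.76 Å (0.59).

Where does that place the transition state? On its position: the blind forecast that the transition state would be late holds: judged by how far the bond changes have come, the transition state is late.

Do the new amide bond and the old one change one after the other? On the sequence: the forecast that C2-N8 would change before N7-C2 along the path holds: along the path C2-N8 changes before N7-C2.

And is there a resting place on the way? On the shape of the path: the forecast that the path would run in two stages does not hold: the path runs in one stage.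

How high is the climb? For the path itself the calculation gives a barrier of 52.4 kcal/mol in electronic energy above the minimum at the reactant end of the path at B3LYP-D3(BJ)/def2-SVP in the gas phase. On the same geometries the calculation also gives a barrier of 53.7 kcal/mol in electronic energy above the minimum at the reactant end of the path at ωB97M-V/def2-TZVP//B3LYP-D3(BJ)/def2-SVP in the gas phase. On the height: the blind forecast of 42.0 kcal/mol for the barrier in electronic energy above the minimum at the reactant end of the path at B3LYP-D3(BJ)/def2-SVP in the gas phase came out 10.4 kcal/mol too low.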